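The bonds to be made and broken can be read off the atom labels of this reaction: `COC(=O)C[S:9][O:5][CH2:2][C:6]#[C:4]C(F)(F)F>>COC(=O)C[S@@:9](=[O:5])[C:4](C(F)(F)F)=[C:6]=[CH2:2]`. The step drawn here, read from left to right, is a [2,3]-sigmatropic rearrangement of a propargylic sulfenate to an allenyl sulfoxide. C4-S9 forms and C2-O5 breaks, in the same step. The reactant is an open chain with no ring. At one end stands a methyl ester, and the carbon next to its carbonyl group is a methylene carbon bonded to S9. S9 has two neighbours, that methylene carbon and O5, each held by a single bond. O5 is bonded in turn to C2, a second methylene carbon, and C2 to C6. C6 and C4 share the triple bond, and the other substituent on C4 is a trifluoromethyl group. The reacting atoms are the chain S9, O5, C2, C6 and C4, and the new bond joins its two ends. At the saddle point these reacting atoms form a ring of five atoms. Neither the ester group nor the trifluoromethyl group has a bond among the changes: the ester stays on its methylene carbon attached to S9, and the trifluoromethyl group stays on C4. The product `[CH2:2]=[C:6]=[C:4]([S@:9](=[O:5])CC(=O)OC)C(F)(F)F` is again an open chain. C6-C2 rises to a double bond, C4-C6 drops to a double bond, and O5-S9 rises to a double bond. C2 is now a terminal methylene carbon, C6 bears its two double bonds, C4 bears S9 and the trifluoromethyl group, and S9, drawn with a defined configuration, bears O5 as a sulfoxide oxygen. Barriers from the reactant at its lowest located minimum, in electronic energy, in the gas phase, on geometries optimised at B3LYP-D3(BJ)/def2-SVP. 20.0 kcal/mol at B3LYP/def2-SVP, 16.8 kcal/mol at B3LYP-D3(BJ)/def2-SVP: this step's barrier moves by -3.2 kcal/mol between the two. For that change the class's median is -2.3 kcal/mol over 42 steps computed alike; eight of ten lie between -4.0 kcal/mol and -0.5 kcal/mol; this step lies inside that span. What to allow for on a next step of this class computed alike: 1.8 kcal/mol around the barrier at B3LYP/def2-SVP with the class's median added, as in eight of ten or more of these steps. On this step itself 20.0 kcal/mol with the median added gives 17.7 kcal/mol, 0.9 kcal/mol from the 16.8 kcal/mol at B3LYP-D3(BJ)/def2-SVP: within that allowance; taken as it is, the barrier at B3LYP/def2-SVP misses that at B3LYP-D3(BJ)/def2-SVP by 3.2 kcal/mol; this step is itself among the 42 steps counted.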